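On seeing the structures, the forecaster thought of a dipole with two ends and of a two-atom component to meet them. The step as drawn is `C[C:5](C)=[S+:9][O-:8].C[C:3]#[C:6]c1ncco1>>C[C:5]1(C)[S:9][O:8][C:6](c2ncco2)=[C:3]1C`. As drawn, from left to right, this step is a 1,3-dipolar cycloaddition of a sulfine (a thiocarbonyl oxide) to an alkyne. Partner A is `C[C:5](C)=[S+:9][O-:8]`, which bears C5, O8 and S9, and partner B is `C[C:3]#[C:6]c1ncco1`, which bears C3 and C6.

Read off the drawing, partner A has two methyl groups on C5, a double bond from C5 to S9, and O8 attached to sulfur, with formal charges on S9 and O8. Partner B has a triple bond between C3 and C6, with a methyl group on C3 and an oxazole ring on C6. The new bonds are C5-C3 and O8-C6. In the product the atoms C5, S9, O8, C6 and C3 make a ring of five, with C3 and C6 joined by a double bond and C5 and S9 now joined by a single bond.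

The forecaster reasoned that C5 and O8 would act as the two ends of an allyl-type dipole. It expected C5 to be the nucleophilic end and to pair with C3, and it reasoned that the oxazole ring should take up the negative charge developing at C6. That charge should then be quenched by O8. The forecaster expected the carbon-carbon contact to be the tighter of the two at the transition state, with the oxygen end following closely because that end should itself be strongly polarized.

The forecaster judged the dipole to be reactive. It thought that the two methyl groups on C5 would stand in the way of the alkyne substituents, and it reasoned that the triple bond must bend out of linearity. It assumed that the binding in the complex of the two partners would have to be overcome as well. The forecaster judged that these costs would set the height of the barrier. The forecaster pictured both forming bonds as considerably longer than in the product, with the alkyne already bent and the sulfine pyramidalizing at C5. The forecaster concluded that the transition state would be central.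

The optimised saddle point has a C5-C3 distance of 2.15 Å at the transition state. The forecast of 2.25 Å for C5-C3 is 0.10 Å longer than the calculated value and counts as a hit. At the oxygen end the structure shows an O8-C6 distance of 2.28 Å. The forecast of 2.35 Å for O8-C6 is 0.07 Å longer than the calculated value and counts as a hit. For comparison, the same two contacts appear as a C5-C3 distance of 1.53 Å at the product end of the path and an O8-C6 distance of 1.37 Å.

Bond orders are Wiberg bond orders in the IAO basis and charges are IAO charges, at B3LYP-D3(BJ)/def2-SVP. In those terms the saddle point carries a bond order of 0.39 for C5-C3 at the transition state and a bond order of 0.23 for O8-C6. The bonds already present in the partners appear with a bond order of 1.25 for C5-S9, a bond order of 2.33 for C3-C6 and a bond order of 1.17 for S9-O8. Expressed as progress, C5-C3 has made 40% of its change in bond order, and O8-C6 has made 22% of its change in bond order. The two forming bonds have made 31% of their change in bond order on average, and the calculation adds a synchronicity of 0.72 at the transition state. The blind forecast that the transition state would be central does not hold: this is an early transition state. Along the path the bonds change in one stage.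

The frontier orbitals of partner A lie with the HOMO of partner A at -6.4 eV at B3LYP-D3(BJ)/def2-SVP and the LUMO of partner A at -1.8 eV at B3LYP-D3(BJ)/def2-SVP. Those of partner B lie with the HOMO of partner B at -6.4 eV at B3LYP-D3(BJ)/def2-SVP and the LUMO of partner B at -1.0 eV at B3LYP-D3(BJ)/def2-SVP. The gap from the HOMO of partner B to the LUMO of partner A at B3LYP-D3(BJ)/def2-SVP, 4.7 eV, is smaller than the gap from the HOMO of partner A to the LUMO of partner B at B3LYP-D3(BJ)/def2-SVP, 5.4 eV.

The remaining question is the energy. What follows is electronic energy at ωB97M-V/def2-TZVP on geometries from B3LYP-D3(BJ)/def2-SVP in the gas phase wherever nothing else is named, with each barrier counted from the complex of the two partners. The path as a whole carries a -40.7 kcal/mol reaction energy in electronic energy between the minima at the two ends of the path at ωB97M-V/def2-TZVP//B3LYP-D3(BJ)/def2-SVP in the gas phase. The climb to the saddle point comes out as a barrier of 32.0 kcal/mol in electronic energy above the complex of the two partners at ωB97M-V/def2-TZVP//B3LYP-D3(BJ)/def2-SVP in the gas phase. The blind forecast of 17.0 kcal/mol for the barrier in electronic energy above the complex of the two partners at ωB97M-V/def2-TZVP//B3LYP-D3(BJ)/def2-SVP in the gas phase lies 15.0 kcal/mol under the calculated value.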